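Which groups sit at the reacting atoms of `C[c:1]1[n:4][n:6](-c2c(F)c(F)c(F)c(F)c2F)[c:8](=O)[o:3]1>>C[C:1]#[N+:4][N-:6]c1c(F)c(F)c(F)c(F)c1F.O=[C:8]=[O:3]`? C1 carries a methyl group, N6 carries a pentafluorophenyl group, and C8 carries a carbonyl oxygen. The drawn ring has five atoms. O3 links C1 to C8, and N4 links C1 to N6. As drawn, from left to right, this step is a loss of carbon dioxide from a 1,3,4-oxadiazol-2(3H)-one to a nitrile imine.

What must a sceptic settle from this drawing? C1-O3 and N6-C8 break. That leaves C8 and its two oxygens as carbon dioxide, and C1, N4 and N6 remain as a chain with a formal positive charge on N4 and a formal negative charge on N6. The open question is the cost of reaching that point, and the cost of being there.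

The forecaster reasoned that both bonds must stretch in one roughly synchronous motion. It reasoned that the pentafluorophenyl group would spread the negative charge gathering on N6. That group should ease both the barrier and the reaction energy. The forecaster thought carbon dioxide very stable, and it judged the ring a conjugated heterocycle and the nitrile imine a high-energy dipole. The fragmentation should therefore be clearly uphill on electronic energy alone.

How high is the saddle point, then? Any answer needs its terms of counting. Energies are given in electronic energy at ωB97M-V/def2-TZVP//B3LYP-D3(BJ)/def2-SVP in the gas phase, unless something else is named, and a barrier is counted from the reactant at its lowest located minimum. The calculation arrives at a 56.4 kcal/mol barrier in electronic energy above the reactant at its lowest located minimum at ωB97M-V/def2-TZVP//B3LYP-D3(BJ)/def2-SVP in the gas phase. The blind forecast of 46.0 kcal/mol for the barrier in electronic energy above the reactant at its lowest located minimum at ωB97M-V/def2-TZVP//B3LYP-D3(BJ)/def2-SVP in the gas phase was 10.4 kcal/mol too low.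

Does that answer hang on the method? Set the levels beside each other on unchanged structures. Keeping the structures of the saddle point and of the minima on both sides as B3LYP-D3(BJ)/def2-SVP gave them, the barrier in electronic energy above the reactant at its lowest located minimum in the gas phase is 50.9 kcal/mol at B3LYP-D3(BJ)/def2-SVP, 51.8 kcal/mol at B3LYP/6-31G(d), 51.7 kcal/mol at B3LYP-D3(BJ)/6-31G(d), 54.4 kcal/mol at ωB97X-D/6-311+G(d,p) and 56.4 kcal/mol at ωB97M-V/def2-TZVP.

How far does each check move the number, counted from the level that made the geometries? First, going from B3LYP-D3(BJ)/def2-SVP to B3LYP/6-31G(d)//B3LYP-D3(BJ)/def2-SVP, in electronic energy in the gas phase, moves the barrier, counted from the reactant at its lowest located minimum, by 0.9 kcal/mol, which counts as about the same. Second, going from B3LYP-D3(BJ)/def2-SVP to B3LYP-D3(BJ)/6-31G(d)//B3LYP-D3(BJ)/def2-SVP, in electronic energy in the gas phase, moves the barrier, counted from the reactant at its lowest located minimum, by 0.8 kcal/mol, which counts as about the same. Third, going from B3LYP-D3(BJ)/def2-SVP to ωB97X-D/6-311+G(d,p)//B3LYP-D3(BJ)/def2-SVP, in electronic energy in the gas phase, raises the barrier, counted from the reactant at its lowest located minimum, by 3.5 kcal/mol.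

Where does the step lead? The path ends with a 39.8 kcal/mol reaction energy in electronic energy between the minima at the two ends of the path at ωB97M-V/def2-TZVP//B3LYP-D3(BJ)/def2-SVP in the gas phase. The geometry's own method gives a 33.1 kcal/mol reaction energy in electronic energy between the minima at the two ends of the path at B3LYP-D3(BJ)/def2-SVP in the gas phase. The separate molecules show a 44.4 kcal/mol reaction energy in electronic energy between the separate, relaxed molecules of the two sides at ωB97M-V/def2-TZVP//B3LYP-D3(BJ)/def2-SVP in the gas phase. The blind forecast of 22.0 kcal/mol for the reaction energy in electronic energy between the separate, relaxed molecules of the two sides at ωB97M-V/def2-TZVP//B3LYP-D3(BJ)/def2-SVP in the gas phase was 22.4 kcal/mol too low.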